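The forecaster had the drawn structures and the bonds that change, and it knew the level and the medium. It had no energy, no length and no bond order from the calculation. The step in front of it is `COC(=O)[CH2:1][C:9](C)(C)[O:7][C:4](SC)=[S:8]>>COC(=O)[CH:1]=[C:9](C)C.CS[C:4](=[O:7])[SH:8]`.

As drawn, from left to right, this step is a Chugaev elimination.

Reading the drawing, C1 carries the ester group and H1, and its neighbour C9 carries two methyl groups and O7. O7 is bonded to C4, and C4 holds S8 by a double bond and also carries a methylthio group. H1-S8 forms, while H1-C1 and C9-O7 break. C1-C9 rises to a double bond, O7-C4 rises to a double bond, and C4-S8 drops to a single bond. At the transition state the reacting atoms form a ring of six atoms. The path here is the s-cis one, with the oxygen of the ester carbonyl on the same side of its bond to C1 as the forming double bond C1-C9.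

The forecaster reasoned that the two methyl groups on C9 would stabilise positive charge during loss of the oxygen. That should favour an advanced break of C9-O7 and a less developed transfer of H1. The ester group on C1 should push the other way, since the carbon losing H1 could carry negative charge well. The forecaster concluded that these two effects would roughly balance. It expected the tertiary centre and the activated hydrogen to lower the barrier, and it expected conjugation of the new double bond with the ester to help as well. It guessed a value for the barrier, and it guessed a length at the transition state for each of H1-C1 and C9-O7. The forecaster judged that the transition state would be central.

Now to the height of the step. Unless the sentence names something else, read every energy as electronic energy at ωB97M-V/def2-TZVP on geometries from B3LYP-D3(BJ)/def2-SVP in the gas phase and every barrier as measured from the reactant at its lowest located minimum. For the elimination as drawn, the calculation gives a barrier of 34.0 kcal/mol in electronic energy above the reactant at its lowest located minimum at ωB97M-V/def2-TZVP//B3LYP-D3(BJ)/def2-SVP in the gas phase. The blind forecast of 31.0 kcal/mol for the barrier in electronic energy above the reactant at its lowest located minimum at ωB97M-V/def2-TZVP//B3LYP-D3(BJ)/def2-SVP in the gas phase lies 3.0 kcal/mol under the calculated value. The overall step comes with a reaction energy of 9.4 kcal/mol in electronic energy between the separate, relaxed molecules of the two sides at ωB97M-V/def2-TZVP//B3LYP-D3(BJ)/def2-SVP in the gas phase. Between those two ends, the path runs in one stage.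

The ring itself comes next. Bond orders are Wiberg bond orders in the IAO basis and charges are IAO charges, at B3LYP-D3(BJ)/def2-SVP. At the carbon that carries the ester, the optimised structures have an H1-C1 distance of 1.09 Å at the reactant end of the path and an H1-C1 distance of 1.25 Å at the transition state. The forecast of 1.38 Å for H1-C1 is 0.13 Å longer than the calculated value. The link to the leaving group shows a C9-O7 distance of 1.47 Å at the reactant end of the path and a C9-O7 distance of 2.14 Å at the transition state. The forecast of 2.05 Å for C9-O7 is 0.09 Å shorter than the calculated value and counts as a hit. On the sulfur side, the new bond has an H1-S8 distance of 1.79 Å and an H1-S8 distance of 1.36 Å at the product end of the path.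

Next come the bond orders. The bond order of H1-C1 at the transition state, 0.55, is larger than that of C9-O7, 0.25. The incoming sulfur shows an H1-S8 bond order of 0.34 at the transition state. Further round the ring, the structure has a C1-C9 bond order of 1.24, an O7-C4 bond order of 1.54 and a C4-S8 bond order of 1.27. The oxygen leaving C9 carries a charge of -0.30 e on O7 at the reactant end of the path and a charge of -0.44 e on O7 at the transition state. The sulfur taking up H1 carries a charge of -0.22 e on S8 at the reactant end of the path and a charge of -0.22 e on S8 at the transition state.

How far has each bond come? Along the path H1-C1 and H1-S8 change together. H1-S8 stands at 36% of its change in bond order at the transition state, and H1-C1 stands at 41% of its change in bond order. C9-O7 stands at 71% of its change in bond order. At the transition state, C9-O7 is further along than H1-C1. The forecaster expected the effects of the methyl groups and the ester to roughly balance, but the result leans towards the break of C9-O7. The three forming and breaking bonds have made 49% of their change in bond order on average at the transition state, with a synchronicity of 0.78 at the transition state. The blind forecast that the transition state would be central holds: the transition state is central.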